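I start with the rings and how they are joined. Molecule A is `CN1CC[CH2:5][N:6]([C:4]([C@@H:1]2C[C@@H](OC)CN2C(NCc2c(Cl)cc(cc2)C(N2c3ccsc3CCCC2)=O)=O)=[O:3])[CH2:2]C1`. A pyrrolidine ring stands at its centre, with a methoxy group on it. The ring nitrogen carries a urea. The urea runs through a methylene to a chlorobenzene ring. That benzene ring bears a carbonyl, and the carbonyl leads to the nitrogen of an azepine ring fused to a thiophene. C1 of the pyrrolidine holds the amide carbon C4, and C4 holds O3. C4-N6 joins that carbonyl to a diazepane ring, with a methyl group on the far nitrogen of the ring. C2 and C5 are the methylene carbons flanking N6.

A neural network potential named OrbMol v2 provided the energies and geometries.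

I go on to the next drawing. Molecule B is `c12nc(oc2[C:7](C)(C)[N:8]([CH2:11]C1)[C:10]([c:9]1ccc(F)cc1)=[O:12])COc1ccccc1`. An oxazole ring is fused to a piperidine ring, and the oxazole carries a phenoxymethyl group. N8 sits in the piperidine ring between C7 and C11. C7 bears a pair of methyl groups and joins the oxazole. C11 is a methylene. C10-N8 ties the ring nitrogen to a carbonyl. C10 holds O12 and C9, and C9 belongs to a para-fluorophenyl ring.

The step, each time, is a turn about the bond from carbon to nitrogen in a tertiary amide.

Molecule C is `c1cccc(CC[C:19](=O)[C@H:15]2Cc3c(nc[nH]3)[CH2:13][N:18]2[C:17](=[O:16])[c:14]2cccs2)c1`. An imidazole ring is fused to a piperidine ring here. N18 sits between C13 and C15. C13 is a methylene on the imidazole. C15 carries the ketone carbon C19, and a phenylethyl chain runs from C19. C17-N18 joins the ring nitrogen to a carbonyl. C17 holds O16 and C14, and C14 belongs to a thiophene ring.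

How do the barriers rank?

I follow the axes in drawing order. C5 and C2 of molecule A trade places: C5 is on the side of O3 in the form it leaves, C2 in the form it reaches. C4-N6 of molecule A is 1.36 Å in the form it leaves, 1.43 Å at the saddle and 1.36 Å in the form it reaches. The group joined through C1-C4 of molecule A turns as well.

I move to the fluorophenyl amide. In the form it leaves C11 of molecule B stands on the side of O12, and in the form it reaches C7 does. C10-N8 of molecule B reads 1.44 Å in the transition structure, against 1.38 Å in the form it leaves and 1.39 Å in the form it reaches. The group joined through C10-C9 of molecule B turns as well.

I end with the thiophene amide. The side of O16 of molecule C is held by C13 in the form it leaves and by C15 in the form it reaches. C17-N18 of molecule C moves from 1.37 Å through 1.43 Å at the saddle point to 1.37 Å. C19-C15 of molecule C turns as well on the way. A turn about C17-C14 of molecule C comes with the motion.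

The potential approximates ωB97M-V in def2-TZVPD.

Now I turn to the energies.

The measure is gas-phase electronic energy, from the first minimum.

I find a saddle point 18.7 kcal/mol above the start for molecule A. I read a climb of 7.4 kcal/mol to the saddle point for molecule B and a 13.3 kcal/mol barrier for molecule C.

A single starting conformer stands behind each barrier.

The second minimum of molecule A sits 2.1 kcal/mol above the first. The end of molecule B lies 2.3 kcal/mol above the start.

Each molecule has a single located transition state here, and more may exist.

End minus start of molecule C comes to 0.5 kcal/mol, and the two count as level.

From the lowest barrier to the highest the order is molecule B, molecule C, molecule A.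

I set the drawings side by side once again. I see a diazepane amide on a pyrrolidine, a fluorobenzoyl group on an oxazole-fused ring, and a thiophene carbonyl on an imidazole-fused ring.

The molecules differ in more than the groups next to the axis.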